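How far off is somebody who reasons about this reaction from the structures alone, before any calculation?

Let us begin with what the forecaster could see, and what not. It had the structures, the bonds that change, the level of theory, the medium and the question; it had no number from the calculation. Look at the same drawing: `C[C:2]1=[N+:3]([O-:8])CCC1.C[C:9](C=O)=[CH2:6]>>C[C@@:2]12CCC[N:3]1[O:8][C@:9](C)(C=O)[CH2:6]2`. As drawn, from left to right, this step is a 1,3-dipolar cycloaddition of a nitrone to an alkene. Partner A is `C[C:2]1=[N+:3]([O-:8])CCC1`, which bears C2, N3 and O8, and partner B is `[CH2:6]=[C:9](C)C=O`, which bears C6 and C9.

Read the drawing atom by atom. The ring of partner A has five members. C2 bears a methyl group and is drawn double to N3, which carries a positive formal charge. O8 is attached to N3 and carries a negative formal charge. In partner B, C6 is a methylene end drawn double to C9, and C9 carries a methyl group and the formyl group. Two bonds form, C2-C6 and O8-C9. C2-N3 drops to a single bond, and so does C6-C9. In the product, C2 and C9 each hold four bonds to atoms other than hydrogen.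

From these structures the forecaster reasoned in several steps. It reasoned that partner A should be the electron-rich component and that the aldehyde group should make partner B electron-poor. The forecaster expected the largest filled-orbital coefficient on C2 (a mistake, since in a nitrone it lies on the oxygen) and the largest empty-orbital coefficient on C6. It reasoned that the strongest orbital interaction would therefore join those two atoms, so that C2-C6 should be the shorter of the forming bonds at the transition state. The forecaster argued that O8 would have to approach C9 past a methyl group and the formyl group, and that O8-C9 should therefore stay long. It guessed a figure for each of these two bonds. The forecaster judged that creating both of those heavily substituted carbons in one step should add to the barrier. It guessed a figure for that barrier above the complex of the two partners. The forecaster reasoned that both forming bonds would remain long and that the reaction would release much energy, so the transition state should lie on the early side.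

Let us turn to the calculation, with the energy as the first item. Unless something else is named, an energy here is an electronic energy at ωB97M-V/def2-TZVP on geometries from B3LYP-D3(BJ)/def2-SVP in the gas phase and a barrier is counted from the complex of the two partners. The barrier in electronic energy above the complex of the two partners in the gas phase, always with the saddle point and the minima on both sides as optimised at B3LYP-D3(BJ)/def2-SVP, comes to 12.6 kcal/mol at B3LYP-D3(BJ)/def2-SVP, 15.5 kcal/mol at B3LYP/6-31G(d), 12.8 kcal/mol at B3LYP-D3(BJ)/6-31G(d), 18.8 kcal/mol at M06-2X/def2-TZVP and 17.2 kcal/mol at ωB97M-V/def2-TZVP. The blind forecast of 15.0 kcal/mol for the barrier in electronic energy above the complex of the two partners at ωB97M-V/def2-TZVP//B3LYP-D3(BJ)/def2-SVP in the gas phase proved 2.2 kcal/mol too low. From the top of the climb the path runs on to the product, with a -19.6 kcal/mol reaction energy between the minima at the two ends of the path, in electronic energy at ωB97M-V/def2-TZVP//B3LYP-D3(BJ)/def2-SVP in the gas phase.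

You may also ask what a surrounding medium does to the climb. Going from the gas phase to the SMD (solvation model based on density) continuum model of toluene at B3LYP-D3(BJ)/def2-SVP, in electronic energy, raises the barrier, counted from the separated molecules, by 2.7 kcal/mol. Going from the gas phase to the SMD (solvation model based on density) continuum model of acetonitrile at B3LYP-D3(BJ)/def2-SVP, in electronic energy, raises the barrier, counted from the separated molecules, by 3.7 kcal/mol.

Now the geometry, starting from the bond between the two carbons. The optimised structure has a C2-C6 distance of 2.01 Å at the transition state. The forecast of 2.15 Å for C2-C6 proved 0.14 Å too long, which counts as a hit. Further on comes a C2-C6 distance of 1.56 Å at the product end of the path.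

Turn to the carbon-oxygen bond. In that same optimised structure we find an O8-C9 distance of 2.30 Å at the transition state. The forecast of 2.35 Å for O8-C9 proved 0.05 Å too long, which counts as a hit. Then comes an O8-C9 distance of 1.45 Å at the product end of the path.

The last question is the look of the transition state. The bond orders are of Wiberg's kind, in the IAO basis and the charges are IAO charges, at B3LYP-D3(BJ)/def2-SVP. For the two forming bonds the calculation has C2-C6 with a bond order of 0.49 at the transition state and O8-C9 with a bond order of 0.22. The two bonds drawn double in the partners come with C2-N3 with a bond order of 1.23 and C6-C9 with a bond order of 1.40. Put as progress, C2-C6 has covered 51% of the way to its product bond order, and O8-C9 has covered 24% of the way to its product bond order. On average the two forming bonds stand at 38% of their change in bond order. The blind forecast that the transition state would be early holds: the transition state is early.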